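Which groups sit on or next to the reacting atoms? The step as drawn is `C/[N+:1]([CH2-:4])=[CH:2]/[C:10](C)=[O:7].C[C:5]#[C:8]CC#N>>C[N:1]1[CH2:4][C:8](CC#N)=[C:5](C)[C@H:2]1[C:10](C)=[O:7]`. As drawn, from left to right, this step is a 1,3-dipolar cycloaddition of an azomethine ylide to an alkyne.

What does the ylide carry? In `[CH2-:4]/[N+:1](C)=[CH:2]\[C:10](C)=[O:7]`, N1 bears a methyl group and a formal positive charge. It is bonded to the methylene end C4, which has the formal negative charge, and by a double bond to C2. C2 bears one hydrogen and an acetyl group, with C10 as its carbonyl carbon and O7 as its oxygen.

What does the alkyne carry? In `C[C:5]#[C:8]CC#N`, a triple bond joins C5 and C8. C5 bears a methyl group and C8 a cyanomethyl group.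

Which bonds change? Two bonds form: C2-C5 and C4-C8. The triple bond C5-C8 becomes a double bond, and the double bond between N1 and C2 becomes a single bond.

What is new in the product? `C[C:10](=[O:7])[C@@H:2]1[C:5](C)=[C:8](CC#N)[CH2:4][N:1]1C` holds a five-membered ring, and both formal charges are gone. C2 is now a stereocentre bearing the acetyl group, and C4 is a ring methylene bonded to C8.

Counted from the separated molecules: electronic energies, gas phase, geometries from B3LYP-D3(BJ)/def2-SVP throughout. Between M06-2X/def2-TZVP and ωB97M-V/def2-TZVP this step's barrier moves by -0.7 kcal/mol: from 6.5 kcal/mol to 5.8 kcal/mol. Its class, 209 steps computed alike, has a median of -0.7 kcal/mol for that change, with eight of ten from -1.1 kcal/mol to -0.4 kcal/mol: this step lies inside that span. On a next step computed alike the M06-2X/def2-TZVP barrier and the class's median together estimate the barrier that ωB97M-V/def2-TZVP would give, allowance 0.4 kcal/mol: it held in eight of ten or more of these steps. Before anything is added, this step's two barriers stand 0.7 kcal/mol apart; counting the median in, the sum is 5.8 kcal/mol, the distance 0.0 kcal/mol: within the allowance. The 209 steps counted include this step.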